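Groups on the reacting atoms, read straight off the drawing of `C[C@@H:7](CO)[NH:3]C=O>>C/[C:7](CO)=[N:3]/C=O.[H][H]`: C7 carries a methyl group, a hydroxymethyl group and H7, and N3 carries a formyl group and H3, with C7 and N3 bonded to each other. By its class are meant the steps of two public data sets, computed anew, that share its pattern of bonds formed, broken and changed in order between the same elements. The reactant is a secondary formamide of an amino alcohol: N3 is the amide nitrogen and C7 is the carbon next to it. C7 has four different substituents and is drawn with a defined configuration. Nothing comes in from outside: one neutral molecule goes in, and two neutral molecules come out, an imine with the formyl group on its nitrogen, and dihydrogen. Four bonds change in this one step. C7-H7 breaks. N3-H3 breaks. H7-H3 forms, and this new bond is the whole of the dihydrogen. C7-N3 rises to a double bond. In the imine, C7 bears the methyl group, the hydroxymethyl group and the double bond to N3, and it is no longer a stereocentre; N3 bears the formyl group and that double bond. The hydroxyl group and the carbon-oxygen double bond of the formyl group stand as drawn on both sides of the arrow. At the saddle point the reacting atoms form a ring of four atoms, linked as C7 to H7, H7 to H3, H3 to N3 and N3 to C7. Geometries from B3LYP-D3(BJ)/def2-SVP; on them electronic energies in the gas phase, barriers from the minimum at the reactant end of the path. This step's barrier is 98.2 kcal/mol at B3LYP/def2-SVP and 97.6 kcal/mol at B3LYP-D3(BJ)/def2-SVP: it moves by -0.6 kcal/mol. The class's own record, 52 steps computed alike: a median move of -0.4 kcal/mol, eight of ten from -0.8 kcal/mol to -0.1 kcal/mol: this step lies inside that span. Between B3LYP/def2-SVP and B3LYP-D3(BJ)/def2-SVP the class's median move is small, -0.4 kcal/mol: on a next step of this class computed alike it is the allowance that counts: 0.4 kcal/mol around the barrier at B3LYP/def2-SVP with the median added, as in eight of ten or more of these steps. For this step the sum is 97.8 kcal/mol and the barrier at B3LYP-D3(BJ)/def2-SVP 97.6 kcal/mol: 0.2 kcal/mol apart, within the allowance; without the median added the miss is 0.6 kcal/mol; this step is one of the 52 steps counted.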